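What exactly do I quote as "the barrier" of `Clc1ccc(-c2cn[c:7]([N:9]=[N+:4]=[N-:5])[n:2]c2)cc1>>Clc1ccc(-c2cn[c:7]3[n:9][n:4][n:5][n:2]3c2)cc1`?

Begin with the bonds. N2-N5 forms: the ring nitrogen N2 bonds to the terminal azide nitrogen N5. No bond is drawn as breaking outright. C7-N9 gains bond order, and N4-N5 loses bond order. C7 carries the chain N9, N4, N5, and N2 sits next to C7 in the ring. The product has a new five-membered ring fused to the six-membered one. None of the bonds of the chlorophenyl group changes.

The step drawn here, read from left to right, is an azide-tetrazole ring closure.

So what is open? How high is the saddle point between these two structures? Does that height change with the kind of energy one quotes? From which point is it counted? Where does the step lead? You asked for one number, but one saddle point can be quoted as several, all of them correct.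

What follows is electronic energy at ωB97M-V/def2-TZVP on geometries from B3LYP-D3(BJ)/def2-SVP in the gas phase wherever nothing else is named, with each barrier counted from the reactant at its lowest located minimum. Here the bare climb comes out as a 24.1 kcal/mol barrier in electronic energy above the reactant at its lowest located minimum at ωB97M-V/def2-TZVP//B3LYP-D3(BJ)/def2-SVP in the gas phase.

Now walk through the kinds of energy, one at a time, always for the same saddle point. Zero-point energy is the first term to enter, and the step shows a 23.5 kcal/mol barrier in electronic energy with zero-point energy above the reactant at its lowest located minimum at ωB97M-V/def2-TZVP//B3LYP-D3(BJ)/def2-SVP in the gas phase. The enthalpy of activation is the difference in heat content between the transition state and the reactant at constant pressure. For this step the calculation has a 22.9 kcal/mol barrier in enthalpy above the reactant at its lowest located minimum at ωB97M-V/def2-TZVP//B3LYP-D3(BJ)/def2-SVP in the gas phase. Free energy is next, and the harmonic treatment of the vibrations brings a 24.4 kcal/mol barrier in free energy (harmonic, 1 atm) above the reactant at its lowest located minimum at ωB97M-V/def2-TZVP//B3LYP-D3(BJ)/def2-SVP in the gas phase. The treatment of the low modes is the following choice, and with it the step has a 24.2 kcal/mol barrier in free energy (low modes after Grimme, 1 atm) above the reactant at its lowest located minimum at ωB97M-V/def2-TZVP//B3LYP-D3(BJ)/def2-SVP in the gas phase. The standard state is the last choice. It appears as a 24.4 kcal/mol barrier in free energy (harmonic, 1 M) above the reactant at its lowest located minimum at ωB97M-V/def2-TZVP//B3LYP-D3(BJ)/def2-SVP in the gas phase and as a 24.2 kcal/mol barrier in free energy (low modes after Grimme, 1 M) above the reactant at its lowest located minimum at ωB97M-V/def2-TZVP//B3LYP-D3(BJ)/def2-SVP in the gas phase.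

Now the starting point of the count. The step begins from a single molecule, so one species stands at the start. A path also has a minimum of its own at its start, and that zero carries a 24.1 kcal/mol barrier in electronic energy above the minimum at the reactant end of the path at ωB97M-V/def2-TZVP//B3LYP-D3(BJ)/def2-SVP in the gas phase.

Where does the step lead? The step has a reaction energy of 1.1 kcal/mol in electronic energy between the minima at the two ends of the path at ωB97M-V/def2-TZVP//B3LYP-D3(BJ)/def2-SVP in the gas phase. It also has a reaction energy of 6.4 kcal/mol in electronic energy between the minima at the two ends of the path at B3LYP-D3(BJ)/def2-SVP in the gas phase.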